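Bonds to be made and broken are read from the labels of `O=[S@:3]1[CH2:2][CH:4]=[CH:8][C@@H:5](C(F)(F)F)[O:9]1>>O=[S:3]=[O:9].FC(F)(F)/[CH:5]=[CH:8]/[CH:4]=[CH2:2]`. As drawn, from left to right, this step is a retro-hetero-Diels-Alder loss of sulfur dioxide from a sultine to a diene. The sultine `O=[S@:3]1[CH2:2][CH:4]=[CH:8][C@@H:5](C(F)(F)F)[O:9]1` is a six-membered ring that runs S3, C2, C4, C8, C5, O9 and closes back on S3. S3 carries a doubly bonded oxygen atom outside the ring, beside its ring bonds to C2 and O9, and it is a stereocentre. C2 is a methylene carbon. C4 and C8 each carry one hydrogen and share the ring's double bond. C5 is a stereocentre bearing one hydrogen and the trifluoromethyl group. On the product side stand two separate molecules: sulfur dioxide `O=[S:3]=[O:9]`, which holds S3, O9 and the oxygen from outside the ring, and the open-chain diene `FC(F)(F)/[CH:5]=[CH:8]/[CH:4]=[CH2:2]`, which holds the chain C2, C4, C8, C5. In the step, C2-S3 breaks and C5-O9 breaks. No pair of atoms unbonded in the sultine is bonded on the product side. The new double bonds lie along links already present: C2-C4 rises to a double bond, C8-C5 rises to a double bond, and O9-S3 rises to a double bond. C4-C8 drops to a single bond. Both stereocentres are gone on the product side, and the C8-C5 double bond is drawn trans, with the trifluoromethyl group and C4 on opposite sides. Both levels are run on one set of geometries, from B3LYP-D3(BJ)/def2-SVP; by reaction energy is meant the difference between the separate, relaxed molecules of the two sides; the comparison is of electronic energies in the gas phase. This step's reaction energy is 11.2 kcal/mol at B3LYP-D3(BJ)/def2-SVP and -0.7 kcal/mol at B3LYP-D3(BJ)/def2-TZVP, a shift of -11.9 kcal/mol; so the reaction energy changes sign with the level. Within the class, over 326 counted steps, the same change of level shifts the reaction energy by -10.8 kcal/mol in the median, by -11.6 kcal/mol to -10.1 kcal/mol in eight of ten; among those counted, this step lies under that span. On a further step of the class, the class's rule gives its reaction energy at B3LYP-D3(BJ)/def2-TZVP as the one at B3LYP-D3(BJ)/def2-SVP less 10.8 kcal/mol; the margin is 0.8 kcal/mol, that span's farthest reach from its median; it is the shift's spread that the margin measures: how near either level comes to the true value is another matter. This step by the rule: 11.2 kcal/mol less 10.8 kcal/mol comes to 0.4 kcal/mol, against -0.7 kcal/mol at B3LYP-D3(BJ)/def2-TZVP, a gap of 1.1 kcal/mol, outside the margin. On the same geometries ωB97M-V/def2-TZVP gives this step a reaction energy of +4.6 kcal/mol. Whether the step is uphill or downhill therefore depends on the level.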